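`C[C:9]([CH3:2])=[C:6](C)[C:8](c1c(F)c(F)c(F)c(F)c1F)=[O:7]`

The bonds to make and break are H2-O7 and H2-C2, and they belong to this reaction: `C[C:9]([CH3:2])=[C:6](C)[C:8](c1c(F)c(F)c(F)c(F)c1F)=[O:7]>>C[C:9](=[CH2:2])/[C:6](C)=[C:8](/c1c(F)c(F)c(F)c(F)c1F)[OH:7]`. The step drawn here, read from left to right, is a [1,5] sigmatropic shift of hydrogen from a methyl group, cis to the carbonyl group, to the oxygen of an enone or enal, giving a dienol.

The starting molecule is an aryl ketone with a tetrasubstituted alkene attached to the carbonyl carbon. O7 is the carbonyl oxygen, double-bonded to C8 and carrying nothing else. C8 bears O7, C6 and a pentafluorophenyl ring, which has a fluorine on each of its five remaining ring carbons. C6 is the alkene carbon attached to C8; it carries a methyl group and is double-bonded to C9. C9, the other alkene carbon, carries two methyl groups. The carbon of one of these is C2, and H2 is one of its three hydrogens. The reacting chain runs from C2 through C9, C6 and C8 to O7, five heavy atoms from end to end.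

The H2-C2 bond breaks, the H2-O7 bond forms, C2-C9 rises to a double bond, C9-C6 drops to a single bond, C6-C8 rises to a double bond and C8-O7 drops to a single bond. The product bears a methylene end at C2 and a hydroxyl group at C8, with O7 now holding the former H2.

The two barriers told here count from the reactant at its lowest located minimum; in this class one molecule passes through the saddle point; all at B3LYP-D3(BJ)/def2-SVP, geometries and harmonic frequencies too, as an ideal gas at 298.15 K and 1 atm. To reach a free energy of activation the electronic barrier is corrected for zero-point energy, for thermal enthalpy and, through minus the temperature times its change, for entropy. -1.6 kcal/mol: that is the correction of this step, whose barrier is 26.0 kcal/mol in electronic energy and 24.4 kcal/mol in free energy. In the 225 steps counted for this class the median correction is -1.6 kcal/mol, four in five from -2.0 kcal/mol to -1.2 kcal/mol; this step's correction lies inside that range. On a further step of the class take 1.6 kcal/mol off the electronic barrier and keep a margin of 0.4 kcal/mol: that held in at least four of five counted steps. Checked on this step itself: 24.4 kcal/mol from the rule, 24.4 kcal/mol from the calculation, a distance of 0.0 kcal/mol, inside the margin.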